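`CC/[CH:1]=[N+:5](/C)[CH2-:8].C[C:2]#[C:9]Br`

C1 carries an ethyl group and one hydrogen, N5 a methyl group and C8 two hydrogens, while C2 carries a methyl group and C9 a bromine atom: `CC/[CH:1]=[N+:5](/C)[CH2-:8].C[C:2]#[C:9]Br>>CC[C@H:1]1[N:5](C)[CH2:8][C:2](C)=[C:9]1Br`. As drawn, from left to right, this step is a 1,3-dipolar cycloaddition of an azomethine ylide to an alkyne. The ylide `[CH2-:8]/[N+:5](C)=[CH:1]\CC` holds three of the reacting atoms in a row, with N5 in the middle and C1 and C8 at the ends. C1 is joined to N5 by a double bond, and N5 bears the formal positive charge. The formal negative charge stands on C8, a methylene end singly bonded to N5. The alkyne `C[C:2]#[C:9]Br` offers its triple bond between C2 and C9, and its two carbons bear different groups. The two ends of the ylide also differ, so two pairings of ends exist. The pairing drawn here links the ethyl-bearing carbon to the bromine-bearing carbon and the methylene end to the methyl-bearing carbon. Two bonds form: C1-C9 and C8-C2. C1-N5 drops to a single bond, and C9-C2 drops to a double bond. No atom leaves, since the product holds every atom of the two molecules. At the saddle point the reacting atoms form a ring of five atoms. The product `CC[C@@H:1]1[C:9](Br)=[C:2](C)[CH2:8][N:5]1C` contains a new five-membered ring closed by the two new bonds. In it C1 is a stereocentre bearing the ethyl group and one hydrogen, C9 and C2 are alkene carbons that bear the bromine atom and the methyl group, and N5 and C8 carry no formal charge. Counted from the complex of the two partners: electronic energies, gas phase, geometries from B3LYP-D3(BJ)/def2-SVP throughout. The barriers here count from the complex to which the two molecules first bind: at B3LYP-D3(BJ)/def2-SVP it lies 5.8 kcal/mol below them, and from them the barrier would read -1.2 kcal/mol, a negative number. The depth of the complex is no sharp number here: in a double-zeta basis close partners borrow each other's basis functions, and that lowers both the complex and the transition state by a few kcal/mol against the separated molecules. Between B3LYP-D3(BJ)/def2-SVP and B3LYP-D3(BJ)/def2-TZVP this step's barrier moves by +1.0 kcal/mol: from 4.6 kcal/mol to 5.6 kcal/mol. The 137 steps of its class computed alike show +0.9 kcal/mol in the median for that change, eight of ten between +0.2 kcal/mol and +1.4 kcal/mol: this step lies inside that span. A next step of this class computed alike: its barrier at B3LYP-D3(BJ)/def2-SVP plus the class's median, give or take 0.7 kcal/mol, is what to expect at B3LYP-D3(BJ)/def2-TZVP: it held in eight of ten or more of these steps. This step's own sum, 5.5 kcal/mol, misses its barrier at B3LYP-D3(BJ)/def2-TZVP by 0.1 kcal/mol: within the allowance; without the median added the miss is 1.0 kcal/mol; this step is one of the 137 steps counted.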